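In `CC[C@@:8]1(C)[C:5](=O)[CH:4]=[C:1]1C>>CC/[C:8](C)=[C:1](\C)[CH:4]=[C:5]=O`, one bond has to break and none forms between atoms that were unconnected: C5-C8 is lost from the four-membered ring of C1, C4, C5 and C8. Three other bonds change in the same step. C5-C4 rises to a double bond, C1-C8 rises to a double bond, and C4-C1 drops to a single bond. C5 keeps its oxygen, C8 keeps its ethyl and methyl groups, and C1 keeps its methyl group. The step drawn here, read from left to right, is an electrocyclic ring opening of a cyclobutenone to a vinylketene.

The saddle point and the minima on both sides were optimised at B3LYP-D3(BJ)/def2-SVP in the gas phase, and every other level here is a single point on those structures. How high is the barrier at the geometry's own level? What do B3LYP-D3(BJ)/6-31G(d) and PBE0-D3(BJ)/def2-TZVP give for it? And how far does each of them stand from the geometry's own level?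

As a convention, unless something else is named, an energy here is an electronic energy at B3LYP-D3(BJ)/def2-SVP in the gas phase, and a barrier is counted from the reactant at its lowest located minimum. The ring opening of `CC[C@@]1(C)C(=O)C=C1C` meets a barrier in electronic energy above the reactant at its lowest located minimum at B3LYP-D3(BJ)/def2-SVP in the gas phase that comes to 30.0 kcal/mol. Another basis set alone yields a barrier in electronic energy above the reactant at its lowest located minimum at B3LYP-D3(BJ)/6-31G(d)//B3LYP-D3(BJ)/def2-SVP in the gas phase that comes to 30.0 kcal/mol. The third level, with another functional and another basis set, yields a barrier in electronic energy above the reactant at its lowest located minimum at PBE0-D3(BJ)/def2-TZVP//B3LYP-D3(BJ)/def2-SVP in the gas phase that comes to 31.5 kcal/mol.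

Now the two ends of the step. Between `CC[C@@]1(C)C(=O)C=C1C` and `CC/C(C)=C(\C)C=C=O`, the geometry's own level gives a reaction energy of 1.2 kcal/mol in electronic energy between the separate, relaxed molecules of the two sides at B3LYP-D3(BJ)/def2-SVP in the gas phase. The single point with the other basis set gives a reaction energy of 2.0 kcal/mol in electronic energy between the separate, relaxed molecules of the two sides at B3LYP-D3(BJ)/6-31G(d)//B3LYP-D3(BJ)/def2-SVP in the gas phase. The third level gives a reaction energy of 3.6 kcal/mol in electronic energy between the separate, relaxed molecules of the two sides at PBE0-D3(BJ)/def2-TZVP//B3LYP-D3(BJ)/def2-SVP in the gas phase.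

What does each single point do to the barrier, set against the geometry's own level? Going from B3LYP-D3(BJ)/def2-SVP to B3LYP-D3(BJ)/6-31G(d)//B3LYP-D3(BJ)/def2-SVP, in electronic energy in the gas phase, moves the barrier, counted from the reactant at its lowest located minimum, by 0.0 kcal/mol, which counts as about the same. Then, for the third level, going from B3LYP-D3(BJ)/def2-SVP to PBE0-D3(BJ)/def2-TZVP//B3LYP-D3(BJ)/def2-SVP, in electronic energy in the gas phase, raises the barrier, counted from the reactant at its lowest located minimum, by 1.4 kcal/mol.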